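Student: Which bonds change when this open chain closes into two rings, and how high is the barrier?

Tutor: Start with the reaction as drawn: `CO/[CH:1]=[CH:9]/COC/[CH:7]=[C:8](\C(F)(F)F)[CH:5]=[CH2:4]>>CO[C@H:1]1[CH2:4][CH:5]=[C:8](C(F)(F)F)[C@H:7]2COC[C@@H:9]21`. On the left, C1 carries a methoxy group and is double-bonded to C9. C9 carries a methylene group, which leads through the ether oxygen to a second methylene group, and that one sits on C7. C7 is double-bonded to C8, and C8 bears the trifluoromethyl group. C8 is also joined to C5, and C5 is double-bonded to C4, the terminal methylene carbon.

Now read those atoms as two units. C4, C5, C8 and C7 make up a diene, with the trifluoromethyl group on one of its inner carbons, C8. C1 and C9 make up the dienophile, with the methoxy group on one end and the tether on the other. The tether is three atoms long and ties C9 to C7, so the two units belong to one molecule and the reaction is an intramolecular Diels-Alder step.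

Next, count the double bonds: the chain has three, and the product has one. Two bonds form, C4-C1 and C7-C9. C1-C9 drops to a single bond, and so do C4-C5 and C8-C7. C5-C8 rises to a double bond, which keeps the trifluoromethyl group on an alkene carbon in the product. The product as drawn holds a six-membered carbocycle fused to a five-membered ring that contains the ether oxygen. C1, C7 and C9 are its three stereocentres, and C4 is now a ring methylene next to the methoxy-bearing carbon.

That settles the bonds, which leaves the height of the barrier.

Each number in a solvent rests on single points at the gas-phase geometries, in electronic energy at B3LYP-D3(BJ)/def2-SVP, and is set against the gas phase; the barrier is counted from the minimum at the reactant end of the path; up to 0.5 kcal/mol counts as about the same. The calculation gives this ring closure a barrier of 21.9 kcal/mol in the gas phase. Acetonitrile lowers the barrier by 1.3 kcal/mol in the conductor-like model and lowers it by 1.7 kcal/mol in SMD. Toluene lowers the barrier by 0.7 kcal/mol in the conductor-like model and lowers it by 0.8 kcal/mol in SMD. Acetonitrile leaves the barrier 0.6 kcal/mol below where toluene leaves it, both in the conductor-like model. The charges are IAO charges. The labelled atoms are the six carbons C1, C4, C5, C7, C8 and C9 as drawn: C4-C1 and C7-C9 form, C1-C9, C4-C5 and C8-C7 drop to single bonds, and C5-C8 rises to a double bond. At the transition state the labelled atoms bear about as much charge, signs aside, as at the reactant end of the path. Of every 100 steps computed alike whose labelled atoms bear about as much charge, signs aside, at the transition state, acetonitrile in the conductor-like model lowers the barrier in 46, leaves it about the same in 36 and raises it in 18: this step is one of the 46 with the lower barrier; in SMD acetonitrile lowers this step's barrier.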